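`CC(C)[C:3]#[N+:6][O-:2].C/[CH:1]=[CH:9]/C=O>>CC(C)[C:3]1=[N:6][O:2][C@@H:1](C)[C@@H:9]1C=O`

`CC(C)[C:3]#[N+:6][O-:2].C/[CH:1]=[CH:9]/Cl>>CC(C)[C:3]1=[N:6][O:2][C@@H:1](C)[C@@H:9]1Cl`

Each of the two reactions drawn here, read from left to right, is a 1,3-dipolar cycloaddition of a nitrile oxide to an alkene.

The single change between the two structures stands on C9 of the alkene: a formyl group in the formyl member, a chlorine atom in the chloro member. Each reaction starts from the same nitrile oxide, whose carbon C3 carries an isopropyl group and is triply bonded to N6; N6 bears the formal positive charge and is bonded to O2, which bears the formal negative charge. Its partner is an alkene with the double bond C9-C1, drawn trans, with a methyl group and a hydrogen on C1 and a hydrogen beside the varied group on C9. Two bonds form in each reaction, C3-C9 and O2-C1, and no bond breaks. C9-C1 drops to a single bond, and C3-N6 drops to a double bond. The varied group sits directly on C9, an atom that gains a bond. Each product is a neutral five-membered isoxazoline ring running C3, N6, O2, C1, C9, with the isopropyl group on C3, the methyl group on C1, and on C9 the formyl group in one member and the chlorine atom in the other.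

The energies at both levels rest on the geometries optimised at B3LYP-D3(BJ)/def2-SVP; either member's barrier starts from the separated molecules; no lower barrier is named where the two lie within 1.0 kcal/mol; the numbers compared are electronic energies in the gas phase.

For the formyl member the barrier at B3LYP/def2-SVP is 12.6 kcal/mol, for the chloro member it is 16.9 kcal/mol: the formyl member has the lower one, by 4.3 kcal/mol.

The formyl member comes to a barrier of 4.6 kcal/mol at B3LYP-D3(BJ)/def2-SVP, the chloro member to one of 9.1 kcal/mol; the formyl member's is the lower by 4.5 kcal/mol.

Going from B3LYP/def2-SVP to B3LYP-D3(BJ)/def2-SVP, the barrier of the formyl member moves by -8.0 kcal/mol, that of the chloro member by -7.8 kcal/mol; the gap between the two, counted as the chloro member's barrier less the formyl member's, changes from +4.3 kcal/mol to +4.5 kcal/mol, by 0.2 kcal/mol.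

Taking the counted pairs of the class together, 781 pairs of 884 reactions, 7.6 kcal/mol is the median size of a barrier's move and 0.5 kcal/mol that of a gap's; eight of ten gaps move by 1.2 kcal/mol or less; counted over the 420 pairs whose gap is called at B3LYP/def2-SVP: the same order at B3LYP-D3(BJ)/def2-SVP in 353, the other order in 8, too close to call in 59; this pair is among those counted.

Should a further pair of this class come up, the gap at B3LYP/def2-SVP stands for the gap at B3LYP-D3(BJ)/def2-SVP, give or take 1.2 kcal/mol in eight cases of ten; against a gap's 0.5 kcal/mol, a barrier's own median move is 7.6 kcal/mol: twice as much or more; how true either level is lies outside these numbers.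

Here the gap moves by 0.2 kcal/mol and so lies within the 1.2 kcal/mol that eight of ten keep; and the order stands: the lower barrier is the formyl member's at B3LYP/def2-SVP and at B3LYP-D3(BJ)/def2-SVP.

How often such an estimate holds was counted on some computed cases of the class; for further cases it may hold less often.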